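`Clc1ccccc1[C:3]#[N+:7][O-:5].C[C:1]#[C:8]C`

Start with the ring of atoms in which the bonds change: C3, N7, O5, C8 and C1, the five reacting atoms at the saddle point. Here is the step as drawn; find each of them in it: `Clc1ccccc1[C:3]#[N+:7][O-:5].C[C:1]#[C:8]C>>C[c:1]1[c:3](-c2ccccc2Cl)[n:7][o:5][c:8]1C`. The step drawn here, read from left to right, is a 1,3-dipolar cycloaddition of a nitrile oxide to an alkyne.

What do you see on the left? In `[O-:5][N+:7]#[C:3]c1ccccc1Cl`, C3 carries the chlorinated benzene ring and is triply bonded to N7. N7 bears the positive charge and is joined to O5, which bears the negative charge. In `C[C:1]#[C:8]C`, C1 and C8 are triply bonded to each other, and each carries a methyl group. And on the right? C3 is now bonded to C1, and O5 is bonded to C8. Two bonds form, then: C3-C1 and O5-C8.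

Where does the energy come from? The saddle point and the minima on both sides were optimised at B3LYP-D3(BJ)/def2-SVP, and every other level in this case is a single point on those geometries. One convention before any energy: the setting, unless another is named: electronic energy, B3LYP-D3(BJ)/def2-SVP, the gas phase, with a barrier measured from the separated molecules. Two questions are open for you. What does going from the geometry's own level to each of the others do to the barrier? And what barrier does each level then give?

Take the shifts one level at a time. Keep the functional and change the basis set: in electronic energy in the gas phase, the change from B3LYP-D3(BJ)/def2-SVP to B3LYP-D3(BJ)/def2-TZVP//B3LYP-D3(BJ)/def2-SVP raises the barrier, counted from the separated molecules, by 2.9 kcal/mol. Now change the functional as well: in electronic energy in the gas phase, the change from B3LYP-D3(BJ)/def2-SVP to M06-2X/6-311+G(d,p)//B3LYP-D3(BJ)/def2-SVP raises the barrier, counted from the separated molecules, by 5.2 kcal/mol. Keep that new functional and change its basis set: in electronic energy in the gas phase, the change from B3LYP-D3(BJ)/def2-SVP to M06-2X/def2-TZVP//B3LYP-D3(BJ)/def2-SVP raises the barrier, counted from the separated molecules, by 7.8 kcal/mol. Next, another functional on that same basis set: in electronic energy in the gas phase, the change from B3LYP-D3(BJ)/def2-SVP to PBE0-D3(BJ)/def2-TZVP//B3LYP-D3(BJ)/def2-SVP raises the barrier, counted from the separated molecules, by 3.1 kcal/mol. One further functional on it remains: in electronic energy in the gas phase, the change from B3LYP-D3(BJ)/def2-SVP to ωB97M-V/def2-TZVP//B3LYP-D3(BJ)/def2-SVP raises the barrier, counted from the separated molecules, by 4.2 kcal/mol.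

Now for the barriers themselves, in the same order of levels: on the geometries optimised at B3LYP-D3(BJ)/def2-SVP, the saddle point's and those of the minima on both sides, the barrier in electronic energy above the separated molecules in the gas phase comes to 12.3 kcal/mol at B3LYP-D3(BJ)/def2-SVP, 15.2 kcal/mol at B3LYP-D3(BJ)/def2-TZVP, 17.5 kcal/mol at M06-2X/6-311+G(d,p), 20.1 kcal/mol at M06-2X/def2-TZVP, 15.4 kcal/mol at PBE0-D3(BJ)/def2-TZVP and 16.5 kcal/mol at ωB97M-V/def2-TZVP.

Where do the two ends of the path lie against each other? The calculation gives a reaction energy of -77.7 kcal/mol at B3LYP-D3(BJ)/def2-SVP in the gas phase, in electronic energy, between the separate, relaxed molecules of the two sides. Next comes a reaction energy of -71.9 kcal/mol at B3LYP-D3(BJ)/def2-TZVP//B3LYP-D3(BJ)/def2-SVP in the gas phase, in electronic energy, between the separate, relaxed molecules of the two sides. For the second functional, with its two basis sets, you have a reaction energy of -79.2 kcal/mol at M06-2X/6-311+G(d,p)//B3LYP-D3(BJ)/def2-SVP in the gas phase, in electronic energy, between the separate, relaxed molecules of the two sides and then a reaction energy of -76.6 kcal/mol at M06-2X/def2-TZVP//B3LYP-D3(BJ)/def2-SVP in the gas phase, in electronic energy, between the separate, relaxed molecules of the two sides. The remaining two levels bring a reaction energy of -81.0 kcal/mol at PBE0-D3(BJ)/def2-TZVP//B3LYP-D3(BJ)/def2-SVP in the gas phase, in electronic energy, between the separate, relaxed molecules of the two sides and a reaction energy of -82.6 kcal/mol at ωB97M-V/def2-TZVP//B3LYP-D3(BJ)/def2-SVP in the gas phase, in electronic energy, between the separate, relaxed molecules of the two sides.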